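Look at the two reactants as drawn. The hydrogen member is `C[c:7]1o[nH:4][c:1](=[O:5])[c:6]1C` and the methyl member is `C[c:7]1o[n:4](C)[c:1](=[O:5])[c:6]1C`. Each is a five-membered ring that holds one oxygen and one nitrogen side by side, with a carbonyl group at C1 and a methyl group on each of C6 and C7. What has to happen? The whole change for the hydrogen member is `C[c:7]1o[nH:4][c:1](=[O:5])[c:6]1C>>C[C@@:7]1([C:6](C)=[C:1]=[O:5])O[NH:4]1`. N4-C1 breaks, N4-C7 forms, and you end with a three-membered ring next to a ketene arm. Where does the varied group sit? It sits on N4 itself, the one atom that takes part in both the breaking and the forming bond.

What would you say from the structures alone? The forecaster pictured the nitrogen lone pair pushing into C7 like a nucleophile. It reasoned that a methyl group on N4 would feed electron density to the nitrogen and would steady any positive charge building there. The forecaster thought the nitrogen of the hydrogen member would have its lone pair tied up with the carbonyl group. It expected the closeness of the new methyl group to its neighbours to take back some of that advantage but to leave it standing. The forecaster concluded that the methyl member would come out below the other by a narrow margin.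

A word on conventions for what comes next: the level is ωB97M-V/def2-TZVP//B3LYP-D3(BJ)/def2-SVP in the gas phase and the energies are given in electronic energy, unless something else is named; a barrier is counted from the minimum at the reactant end of the path. On the order of the two members, the blind forecast that the methyl member would have the lower barrier holds: the barrier in electronic energy above the minimum at the reactant end of the path at ωB97M-V/def2-TZVP//B3LYP-D3(BJ)/def2-SVP in the gas phase for the methyl member, 81.8 kcal/mol, is lower than that for the hydrogen member, 84.2 kcal/mol. As for the size of the gap itself, the blind forecast of 2.0 kcal/mol for the gap by which the methyl member would lie below the other, both barriers taken in electronic energy above the minimum at the reactant end of the path at ωB97M-V/def2-TZVP//B3LYP-D3(BJ)/def2-SVP in the gas phase, came out 0.4 kcal/mol too small, which counts as a hit. From one member to the other, the calculation finds that the barrier in electronic energy above the minimum at the reactant end of the path at ωB97M-V/def2-TZVP//B3LYP-D3(BJ)/def2-SVP in the gas phase of the methyl member lies 2.4 kcal/mol below that of the hydrogen member.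

Now turn to the two saddle points. How far have N4-C7 and N4-C1 come? You need a yardstick for that: the bond orders are of Wiberg's kind, in the IAO basis, at B3LYP-D3(BJ)/def2-SVP. By that yardstick the two members are about the same in the mean share of their change in bond order that the two forming and breaking bonds have made, the share of its change in bond order that N4-C7 has made, the share of its change in bond order that N4-C1 has made and the synchronicity, all at the transition state. Along the path, the transition state is central in both members. And where does the step end? At the product side, the reaction energy in electronic energy between the minima at the two ends of the path at ωB97M-V/def2-TZVP//B3LYP-D3(BJ)/def2-SVP in the gas phase for the methyl member, 48.0 kcal/mol, is higher than that for the hydrogen member, 44.4 kcal/mol. One more look, with the energies taken from the geometry's own method. There the hydrogen member shows a barrier of 86.5 kcal/mol in electronic energy above the minimum at the reactant end of the path at B3LYP-D3(BJ)/def2-SVP in the gas phase for the hydrogen member. Its partner shows a barrier of 84.3 kcal/mol in electronic energy above the minimum at the reactant end of the path at B3LYP-D3(BJ)/def2-SVP in the gas phase for the methyl member.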